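Here is today's case on the board: `CC(=O)[C:9]#[N+:5][O-:2].CC(C)O[CH:3]=[CH2:8]>>CC(=O)[C:9]1=[N:5][O:2][CH2:8][C@@H:3]1OC(C)C`. What sits on the reacting atoms? Start with the left-hand molecule, a nitrile oxide. C9 is triple-bonded to N5, and on its other side it carries an acetyl group, joined through the carbonyl carbon. N5 bears the formal plus charge, and O2, bonded to N5, bears the formal minus charge. You can read C9, N5 and O2 as a chain of three atoms, with C9 and O2 as its ends. Now the right-hand molecule, an enol ether. C3 and C8 share the double bond. C3 holds one hydrogen and the isopropoxy group, joined through its oxygen, and C8 is a methylene end with two hydrogens.

What has to join to what? The chain has two ends and the double bond has two ends, so two pairings can be drawn. The product as drawn has C9 joined to C3 and O2 joined to C8. So the isopropoxy group now stands on the ring carbon next to C9, and the methylene group C8 stands next to O2. Count the ring in the product: C9, N5, O2, C8, C3, which makes five atoms, closed by the bond from C3 back to C9. What happens to the multiple bonds? C9-N5 drops to a double bond and C3-C8 drops to a single bond. The formal charges on N5 and O2 are gone in the product. The acetyl group stays on C9 and keeps its carbon-oxygen double bond. C3 ends up with four different groups, so it is a stereocentre, drawn here with one configuration.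

At the saddle point the reacting atoms form a ring of five atoms. How high is the pass up to that ring?

Energies are electronic, at B3LYP-D3(BJ)/def2-SVP; the barrier is counted from the complex of the two partners; each number in a solvent rests on single points at the gas-phase geometries and is set against the gas phase; 0.5 kcal/mol or less counts as about the same. The calculation finds a barrier of 18.4 kcal/mol in the gas phase. In the conductor-like model acetonitrile lowers the barrier by 0.9 kcal/mol and toluene lowers it by 0.5 kcal/mol: the second counts as about the same as in the gas phase. In SMD acetonitrile lowers the barrier by 0.8 kcal/mol and toluene lowers it by 0.1 kcal/mol: the second counts as about the same as in the gas phase. Which of the two continuum models is used, the conductor-like one or SMD, moves the barrier by no more than 0.5 kcal/mol for either solvent. The charges are IAO charges. The labelled atoms are C9, N5 and O2 of the nitrile oxide and C3 and C8 of the enol ether, and at them C9-C3 and O2-C8 form, C9-N5 drops to a double bond and C3-C8 drops to a single bond. The labelled atoms bear 0.27 e less charge, whatever its sign, at the transition state than at the reactant end of the path. In every 100 steps computed alike whose labelled atoms bear over 0.10 e less charge, signs aside, at the transition state, acetonitrile in the conductor-like model lowers the barrier in 31, raises it in 33 and leaves it about the same in 36: this step belongs to the 31 with the lower barrier; in SMD acetonitrile lowers this step's barrier.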